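Which bonds change in `C[C:1]1=[C:8](c2cccc([N+](=O)[O-])c2)[CH2:3][C:2](=O)[O:9][CH2:6]1>>C[C:1]([C:8](c1cccc([N+](=O)[O-])c1)=[CH2:3])=[CH2:6].O=[C:2]=[O:9]`, and how high is the barrier?

The reactant `C[C:1]1=[C:8](c2cccc([N+](=O)[O-])c2)[CH2:3][C:2](=O)[O:9][CH2:6]1` is a six-membered ring of five carbons and one oxygen. Going round it from the ring oxygen O9, the next atom is the carbonyl carbon C2, which bears the second oxygen of the ester group. Then come the methylene carbon C3, then C8, which carries the meta-nitrophenyl group, then C1, which carries a methyl group, and at the end the methylene carbon C6, bonded to O9. C8 and C1 are the two ends of the one carbon-carbon double bond in the ring. C3 stands next to C8, and C6 stands next to C1. The ester group thus lies in the ring opposite this double bond, with C3 on its carbonyl side and C6 on its oxygen side.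

The products as drawn are `O=[C:2]=[O:9]`, carbon dioxide, and the diene `[CH2:6]=[C:1](C)[C:8](=[CH2:3])c1cccc([N+](=O)[O-])c1`. Carbon dioxide holds C2, O9 and the carbonyl oxygen, so the whole ester group has to leave the ring. Two bonds break for that: C3-C2 and C6-O9. No new bond forms between separate atoms. The four carbons left behind make an open chain, C3, C8, C1, C6. In it, C3-C8 rises to a double bond, C1-C6 rises to a double bond, and C8-C1 drops to a single bond. O9-C2 gains double-bond character. C3 and C6 are the methylene ends of the diene, while the aryl group and the methyl group stay on its inner carbons, C8 and C1. All of these changes belong to the same step.

How high is the pass from this ring to the two products?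

Each number in a solvent rests on single points at the gas-phase geometries, in electronic energy at B3LYP-D3(BJ)/def2-SVP, and is set against the gas phase; the barrier is counted from the minimum at the reactant end of the path; up to 0.5 kcal/mol counts as about the same. The calculation finds a barrier of 38.2 kcal/mol in the gas phase for this step. The conductor-like model lowers the barrier by 1.7 kcal/mol in acetonitrile and lowers it by 0.9 kcal/mol in toluene. SMD lowers the barrier by 0.9 kcal/mol in acetonitrile and leaves it unchanged to the tenth of a kcal/mol in toluene: the second counts as about the same as in the gas phase. For toluene SMD leaves the barrier 0.9 kcal/mol above the conductor-like model's, the larger of the two gaps between the models. The charges are IAO charges. The labelled atoms are the ring atoms as drawn, C1, C8, C3, C2, O9 and C6, and at them C3-C2 and C6-O9 break, C3-C8 and C1-C6 rise to double bonds, C8-C1 drops to a single bond and O9-C2 gains double-bond character. The labelled atoms bear 0.28 e more charge, whatever its sign, at the transition state than at the reactant end of the path. Take 100 steps computed alike whose labelled atoms bear over 0.10 e more charge, signs aside, at the transition state: acetonitrile in the conductor-like model lowers the barrier in 62 of them, leaves it about the same in 21 and raises it in 17; this step is among the 62 with the lower barrier; in SMD acetonitrile lowers this step's barrier.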